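`C[c:8]1[n:7][n:1][cH:6][n:9][n:3]1.COB(OC)[C:4]#[CH:2]`

Two bonds have to be made, C8-C4 and C6-C2, in `C[c:8]1[n:7][n:1][cH:6][n:9][n:3]1.COB(OC)[C:4]#[CH:2]>>COB(OC)[C:4]1=[CH:2][C@@H:6]2[N:1]=[N:7][C@@:8]1(C)[N:3]=[N:9]2`. What else has to change? In the six-membered ring of `C[c:8]1[n:7][n:1][cH:6][n:9][n:3]1`, C8 carries the methyl group and C6 a hydrogen. In `[CH:2]#[C:4]B(OC)OC`, C4 carries the boron atom with its two methoxy groups and C2 a hydrogen. As drawn, C8-N3, C8-N7, N9-C6 and N1-C6 each drop to a single bond, N3-N9 and N7-N1 each rise to a double bond, and C4-C2 goes from a triple to a double bond. As drawn, from left to right, this step is a Diels-Alder reaction of an azine with an alkyne.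

How high is the barrier of this step, and is there one number to quote? Which kind of energy is meant, counted from where, and by which method? A figure means nothing until those are named, and here the level is ωB97M-V/def2-TZVP//B3LYP-D3(BJ)/def2-SVP in the gas phase, energies are told in electronic energy and a barrier is measured from the separated molecules, save where something else is named. On that footing, the saddle point carries a 15.4 kcal/mol barrier above the separated molecules, in electronic energy at ωB97M-V/def2-TZVP//B3LYP-D3(BJ)/def2-SVP in the gas phase.

What happens once vibrations are counted? With them the climb comes to a 16.8 kcal/mol barrier above the separated molecules, in electronic energy with zero-point energy at ωB97M-V/def2-TZVP//B3LYP-D3(BJ)/def2-SVP in the gas phase. As a shift, at B3LYP-D3(BJ)/def2-SVP in the gas phase, electronic energy with zero-point energy in place of electronic energy raises the barrier, counted from the separated molecules, by 1.4 kcal/mol.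

The next question concerns heat. The enthalpy of activation is the heat that must be supplied at constant pressure to take the starting molecules to the saddle point. The calculation places it at a 15.9 kcal/mol barrier above the separated molecules, in enthalpy at ωB97M-V/def2-TZVP//B3LYP-D3(BJ)/def2-SVP in the gas phase. As a shift, at B3LYP-D3(BJ)/def2-SVP in the gas phase, enthalpy in place of electronic energy moves the barrier, counted from the separated molecules, by 0.5 kcal/mol: the two values count as about the same.

What does free energy make of the same saddle point? The calculation gives a 31.4 kcal/mol barrier above the separated molecules, in free energy (harmonic, 1 atm) at ωB97M-V/def2-TZVP//B3LYP-D3(BJ)/def2-SVP in the gas phase. As a shift, at B3LYP-D3(BJ)/def2-SVP in the gas phase, free energy (harmonic, 1 atm) in place of electronic energy raises the barrier, counted from the separated molecules, by 16.0 kcal/mol. The treatment of low modes is one open choice, and with it the figure is a 31.3 kcal/mol barrier above the separated molecules, in free energy (low modes after Grimme, 1 atm) at ωB97M-V/def2-TZVP//B3LYP-D3(BJ)/def2-SVP in the gas phase. The standard state is the other open choice, and here the figures are a 29.5 kcal/mol barrier above the separated molecules, in free energy (harmonic, 1 M) at ωB97M-V/def2-TZVP//B3LYP-D3(BJ)/def2-SVP in the gas phase and a 29.5 kcal/mol barrier above the separated molecules, in free energy (low modes after Grimme, 1 M) at ωB97M-V/def2-TZVP//B3LYP-D3(BJ)/def2-SVP in the gas phase.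

One doubt remains: what do other methods say when the atoms stay where they are? One set of structures, the saddle point and the minima on both sides as optimised at B3LYP-D3(BJ)/def2-SVP, gives a barrier in electronic energy above the separated molecules in the gas phase of 10.2 kcal/mol at B3LYP-D3(BJ)/def2-SVP, 9.1 kcal/mol at B3LYP-D3(BJ)/6-31G(d), 13.0 kcal/mol at M06-2X/6-311+G(d,p) and 15.4 kcal/mol at ωB97M-V/def2-TZVP. Each change can be read against the method that made the geometry. Going from B3LYP-D3(BJ)/def2-SVP to B3LYP-D3(BJ)/6-31G(d)//B3LYP-D3(BJ)/def2-SVP, in electronic energy in the gas phase, lowers the barrier, counted from the separated molecules, by 1.1 kcal/mol. Going from B3LYP-D3(BJ)/def2-SVP to M06-2X/6-311+G(d,p)//B3LYP-D3(BJ)/def2-SVP, in electronic energy in the gas phase, raises the barrier, counted from the separated molecules, by 2.8 kcal/mol.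

Where does the step lead? The path shows a -25.3 kcal/mol reaction energy between the minima at the two ends of the path, in electronic energy at B3LYP-D3(BJ)/def2-SVP in the gas phase. The step has a -26.9 kcal/mol reaction energy between the minima at the two ends of the path, in electronic energy at ωB97M-V/def2-TZVP//B3LYP-D3(BJ)/def2-SVP in the gas phase.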